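For the step `CC(=O)[N-:1][N+:5](C)=[CH2:3].CN(C)C(=O)[C:8]#[CH:7]>>CC(=O)[N:1]1[N:5](C)[CH2:3][C:8](C(=O)N(C)C)=[CH:7]1`, how high is the barrier, how long are the two forming bonds at the transition state, and where along the path does that transition state lie?

The forecaster's first thought on seeing the structures was that the amide on C8 should make C7 the electrophilic end of the alkyne, the position that a nucleophile would attack. As drawn, C3 is a methylene carbon doubly bonded to N5, N5 carries a methyl group and a positive charge, and N1 carries an acetyl group and a negative charge. The forecaster reasoned that the acetyl group would draw the negative charge into its carbonyl and that N1 would remain the end of the dipole with the most electron density. The forecaster judged that C3 would be the more electrophilic end beside the cationic nitrogen. Pairing N1 with C7 and C3 with C8 would then set the nucleophilic nitrogen against the electrophilic alkyne terminus. From this the forecaster expected N1-C7 to be the shorter forming bond at the transition state and C3-C8 to be the longer one. The forecaster inferred that the charge developing on C8 and its amide would be stabilised before C3-C8 closed. For the barrier, the forecaster reasoned that the acyl group would stabilise the dipole and that an amide would activate the alkyne less than an ester or a ketone would. Both points were expected to weigh on the barrier, and the forecaster assumed that the pre-reaction complex would lower the reference point slightly. The forecaster argued that a strongly exothermic ring closure should place the transition state neither very late nor extremely early. The forecaster concluded that the transition state would be central, with one bond ahead of the other.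

The step drawn here, read from left to right, is a 1,3-dipolar cycloaddition of an azomethine imine to an alkyne. Partner A is `[CH2:3]=[N+:5](C)[N-:1]C(C)=O`, which bears N1, C3 and N5, and partner B is `[CH:7]#[C:8]C(=O)N(C)C`, which bears C7 and C8. The product `CC(=O)[N:1]1[CH:7]=[C:8](C(=O)N(C)C)[CH2:3][N:5]1C` holds a five-membered ring. The bonds that form are C3-C8 and N1-C7. Along the path the bonds change in one stage, and along the path C3-C8 and N1-C7 change together.

The geometry of the saddle point answers the second part of the question. The optimised structure has a C3-C8 distance of 2.37 Å at the transition state. The forecast of 2.35 Å for C3-C8 turned out 0.02 Å too short, which counts as a hit. This bond ends up, in the ring, with a C3-C8 distance of 1.52 Å at the product end of the path. The nitrogen end of the new ring comes out with an N1-C7 distance of 2.15 Å at the transition state. For this contact, the forecast of 2.05 Å for N1-C7 turned out 0.10 Å too short, which counts as a hit. Its value in the ring is an N1-C7 distance of 1.39 Å at the product end of the path.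

The third part needs a measure of how far each bond has come. By bond order is meant the Wiberg bond order in the IAO basis, by charge the IAO charge, at B3LYP-D3(BJ)/def2-SVP. The two forming bonds show a C3-C8 bond order of 0.23 at the transition state and an N1-C7 bond order of 0.31. The bonds drawn as multiple bonds in the partners carry a C3-N5 bond order of 1.49 and a C8-C7 bond order of 2.49. Counted along the whole path, C3-C8 has made 23% of its change in bond order, and N1-C7 has made 27% of its change in bond order. The two forming bonds have made 25% of their change in bond order on average. The blind forecast that the transition state would be central does not hold: the saddle point is early.

Charge is the next thing to look at. At this point of the path, partner A has given up 0.13 e of charge at the transition state, and partner B has taken up 0.13 e of charge at the transition state. The nitrogen atom N1 starts with -0.42 e on N1 at the reactant end of the path and stands at -0.29 e on N1 at the transition state.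

The first part of the question remains, the energy. Unless something else is named, barriers are counted from the complex of the two partners and given in electronic energy, in the gas phase, at ωB97M-V/def2-TZVP//B3LYP-D3(BJ)/def2-SVP. The frontier orbitals of the two molecules open this account, with the HOMO of partner A at -6.0 eV at B3LYP-D3(BJ)/def2-SVP and the LUMO of partner B at -0.9 eV at B3LYP-D3(BJ)/def2-SVP. In the opposite pairing stand the HOMO of partner B at -6.8 eV at B3LYP-D3(BJ)/def2-SVP and the LUMO of partner A at -1.7 eV at B3LYP-D3(BJ)/def2-SVP. The gap from the HOMO of partner A to the LUMO of partner B at B3LYP-D3(BJ)/def2-SVP, 5.1 eV, and the gap from the HOMO of partner B to the LUMO of partner A at B3LYP-D3(BJ)/def2-SVP, 5.1 eV, are about the same. Reaching the saddle shape has a price for each molecule. Partner A needs 11.8 kcal/mol of electronic energy to distort partner A into its transition-state shape at B3LYP-D3(BJ)/def2-SVP in the gas phase. Partner B needs 7.2 kcal/mol of electronic energy to distort partner B into its transition-state shape at B3LYP-D3(BJ)/def2-SVP in the gas phase. Against these stands an electronic interaction energy of -16.0 kcal/mol between the two distorted partners at the transition state at B3LYP-D3(BJ)/def2-SVP in the gas phase. The 11.8 kcal/mol of electronic energy to distort partner A, the 7.2 kcal/mol of electronic energy to distort partner B and the electronic interaction energy of -16.0 kcal/mol between them add up to the barrier of 3.0 kcal/mol in electronic energy above the separated molecules at B3LYP-D3(BJ)/def2-SVP in the gas phase. The path closes the ring with a reaction energy of -57.4 kcal/mol between the minima at the two ends of the path, in electronic energy at ωB97M-V/def2-TZVP//B3LYP-D3(BJ)/def2-SVP in the gas phase. The answer to the first part of the question is a barrier of 13.2 kcal/mol above the complex of the two partners, in electronic energy at ωB97M-V/def2-TZVP//B3LYP-D3(BJ)/def2-SVP in the gas phase. The blind forecast of 12.0 kcal/mol for the barrier in electronic energy above the complex of the two partners at ωB97M-V/def2-TZVP//B3LYP-D3(BJ)/def2-SVP in the gas phase turned out 1.2 kcal/mol too low, which counts as a hit.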